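On seeing `C[N@@H+:7](c1ccc(Br)cc1)[BH3-:8].C[CH:3]=[O:1]>>C[N:7](c1ccc(Br)cc1)[BH2:8].C[CH2:3][OH:1]` the forecaster thought of one cyclic transfer in which H8 would move to C3 as a hydride and H7 would move to O1 as a proton.

As drawn, from left to right, this step is a transfer of two hydrogens from an amine borane to a carbonyl group.

Partner A is `[BH3-:8][N@@H+:7](C)c1ccc(Br)cc1`, which bears H7, H8, N7 and B8, and partner B is `C[CH:3]=[O:1]`, which bears O1 and C3. Reading partner A off the drawing: N7 carries a methyl group, a para-bromophenyl ring, H7 and B8, and B8 carries H8 and two further hydrogens. N7 bears the formal plus charge and B8 the formal minus charge. In partner B, C3 carries a methyl group and one hydrogen and is double-bonded to O1. Two bonds form, H7-O1 and H8-C3, and two break, H7-N7 and B8-H8. C3-O1 drops to a single bond.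

The forecaster reasoned that the bromophenyl ring and the methyl group on nitrogen would make H7 more acidic, which should favour the proton transfer, but it was mistaken about the methyl group, a weak electron donor: the added acidity comes from the ring. It also thought that the aryl group would pull electron density from nitrogen and would cost a little on the hydride transfer. The forecaster judged the carbonyl carbon reasonably electrophilic and the single methyl group on C3 a mild deactivator. The forecaster concluded that the balance of these effects would fix the height of the barrier.

For the geometry, the forecaster reasoned that the hydride should lead and the proton should lag, because the bond to oxygen would become strong only once the carbon had hydride character and the oxygen was alkoxide-like. It expected H7-N7 to stretch only modestly and H8-C3 to be partly made. With one bond well along and the other just beginning, the transition state should sit roughly midway along the path.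

Now the calculation. Energies next: the level is ωB97M-V/def2-TZVP//B3LYP-D3(BJ)/def2-SVP in the gas phase, the energies are given in electronic energy and a barrier is counted from the separated molecules, unless something else is named. The calculation gives a 5.6 kcal/mol barrier at ωB97M-V/def2-TZVP//B3LYP-D3(BJ)/def2-SVP in the gas phase, in electronic energy, above the separated molecules. The blind forecast of 17.0 kcal/mol for the barrier in electronic energy above the separated molecules at ωB97M-V/def2-TZVP//B3LYP-D3(BJ)/def2-SVP in the gas phase turned out 11.4 kcal/mol too high. The step as a whole carries a reaction energy of -22.3 kcal/mol at ωB97M-V/def2-TZVP//B3LYP-D3(BJ)/def2-SVP in the gas phase, in electronic energy, between the separate, relaxed molecules of the two sides.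

The saddle point has a single imaginary frequency of 750i cm-1, and the path has a single stage. On the carbon side, the optimised structure has an H8-C3 distance of 1.38 Å at the transition state. The forecast of 1.40 Å for H8-C3 turned out 0.02 Å too long, which counts as a hit. On the nitrogen side, the path opens with an H7-N7 distance of 1.03 Å at the reactant end of the path, and the saddle point has an H7-N7 distance of 1.15 Å at the transition state. The forecast of 1.15 Å for H7-N7 turned out exactly right, which counts as a hit. The other two bonds stand at an H7-O1 distance of 1.35 Å and a B8-H8 distance of 1.37 Å.

Now how far the bonds have come: charges are IAO charges and bond orders are Wiberg bond orders in the IAO basis, at B3LYP-D3(BJ)/def2-SVP. Of the two forming bonds, the bond order of H8-C3 at the transition state, 0.43, is larger than that of H7-O1, 0.30. Of the two breaking bonds, the bond order of H7-N7 at the transition state, 0.57, is larger than that of B8-H8, 0.51. Beside them the saddle point has a bond order of 1.35 for C3-O1 at the transition state and a bond order of 0.88 for B8-N7. On charge, partner A has given up 0.26 e of charge at the transition state, and partner B has taken up 0.26 e of charge at the transition state. In terms of progress, H8-C3 has made 46% of its change in bond order at the transition state, and B8-H8 has made 48% of its change in bond order. For the bonds at H7, H7-O1 has made 29% of its change in bond order, and H7-N7 has made 29% of its change in bond order. On average the four forming and breaking bonds stand at 38% of their change in bond order. The blind forecast that the transition state would be central does not hold: this is an early transition state.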